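`C=[C:7]=[CH:9]C.C[C:2](N)=[O:1]`

C2-C7 and O1-C9 are the bonds to be made, and C7-C9 and C2-O1 are the double bonds to be reduced, in `C=[C:7]=[CH:9]C.C[C:2](N)=[O:1]>>C=[C:7]1[C:2](C)(N)[O:1][CH:9]1C`. A carbon-carbon bond forms, a carbon-oxygen bond forms, a carbon-carbon double bond becomes a single bond and a carbon-oxygen double bond becomes a single bond: this pattern the step shares with the other members of its class, steps that start from two molecules, all from a public data set, all recomputed at one level. The sorting looks at the changing bonds and at which of them share an atom, at nothing beyond in the molecules; the members hold up to 10 non-hydrogen atoms.

One partner is an allene, a chain of three carbons joined by two adjacent double bonds. Its central carbon, C7, is double-bonded on one side to a terminal methylene group and on the other to C9, and C9 carries a methyl group and one hydrogen. The other partner is acetamide. Its carbonyl carbon, C2, bears a methyl group and an amino group besides the double bond to O1. C2-C7 forms between the carbonyl carbon and the central allene carbon. O1-C9 forms between the carbonyl oxygen and the methyl-bearing end of the allene. C7-C9 drops to a single bond, and C2-O1 drops to a single bond. At the saddle point the reacting atoms form a ring of four atoms. The product is an oxetane, a four-membered ring of O1, C2, C7 and C9. In it C2 bears oxygen and nitrogen on one carbon, C9 is bonded to O1, and C7 carries the methylene group by an exocyclic double bond.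

B3LYP-D3(BJ)/def2-SVP for energies, geometries and harmonic frequencies alike, ideal gases at 298.15 K and 1 atm each; in this class two molecules meet at the saddle point, and barriers count from the separated molecules. Three terms lead from the electronic barrier to the free energy of activation: zero-point energy, thermal enthalpy, and minus the temperature times the entropy, each as a change. The electronic barrier of this step, 56.6 kcal/mol, becomes 70.9 kcal/mol in free energy: the correction amounts to +14.3 kcal/mol. Two molecules become one unit at the saddle point, so free motion turns into vibration: the entropy term alone comes to +14.2 kcal/mol. Counted over 181 of the class's steps, the correction has a median of +13.7 kcal/mol; the middle four fifths reach from +12.1 kcal/mol to +15.3 kcal/mol; the step told here lies inside that range. With 13.7 kcal/mol added, the electronic barrier met the barrier in free energy within 1.6 kcal/mol in at least four of five counted steps; the same serves for a further step of the class. On this step the rule predicts 70.3 kcal/mol, the calculation finds 70.9 kcal/mol, 0.6 kcal/mol away, inside the margin.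

How often such an estimate holds was counted on some computed cases of the class; for further cases it may hold less often.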